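The forecaster could see the drawn structures, the bonds that change, the level and the medium, and it could see no number of the calculation. Let us write the reaction on the board as it had it: `[H]/N=[C:3](/C)[CH:5]=C.CC(N)[NH2:1]>>[H]/N=[C:3](/C)[NH:1]C(C)N.C=[CH2:5]`. Partner A is `CC(N)[NH2:1]`, which bears N1 and H1, and partner B is `[H]/N=[C:3](/C)[CH:5]=C`, which bears C3 and C5.

Reading the drawing, C3 carries a methyl group and a vinyl group and is double-bonded to the imine nitrogen. N1 sits on a carbon that also bears an amino group and a methyl group, and H1 sits on N1. H1-C5 and N1-C3 form; N1-H1 and C3-C5 break. Ethene leaves, and N1 ends up bonded to C3. At the transition state the reacting atoms N1, H1, C5 and C3 make a ring of four atoms.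

The forecaster reasoned that this ring would force poor overlap for the hydrogen transfer and for the exchange at C3. It thought the step costly because N1-H1 and C3-C5 would have to weaken at once. It allowed that the amino group should help N1 and that the imine nitrogen should help C3, yet it expected the ring to weigh heavier. The forecaster assumed that the bonds gained and lost would nearly balance, and it expected a central transition state. There the hydrogen should stand about equidistant between N1 and C5, and the new N1-C3 bond should still be clearly longer than a single bond. The forecaster guessed a figure for the barrier, and it guessed a length each for H1-C5 and for N1-C3.

Now we turn to the calculation. The level is B3LYP-D3(BJ)/def2-SVP in the gas phase and the energies are given in electronic energy, unless something else is named; a barrier is counted from the separated molecules. For the whole step we write down a reaction energy in electronic energy between the separate, relaxed molecules of the two sides at B3LYP-D3(BJ)/def2-SVP in the gas phase that comes to -5.0 kcal/mol. The climb to the saddle point comes out as a 76.4 kcal/mol barrier in electronic energy above the separated molecules at M06-2X/def2-TZVP//B3LYP-D3(BJ)/def2-SVP in the gas phase. Next on the board goes a 76.4 kcal/mol barrier in electronic energy above the separated molecules at ωB97M-V/def2-TZVP//B3LYP-D3(BJ)/def2-SVP in the gas phase. The figure we keep for the comparison is a 71.4 kcal/mol barrier in electronic energy above the separated molecules at B3LYP-D3(BJ)/def2-SVP in the gas phase. The blind forecast of 52.0 kcal/mol for the barrier in electronic energy above the separated molecules at B3LYP-D3(BJ)/def2-SVP in the gas phase lies 19.4 kcal/mol under the calculated value.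

How is that climb shared between the partners? When we take the saddle point apart, the electronic distortion energy of partner B at B3LYP-D3(BJ)/def2-SVP in the gas phase, 93.9 kcal/mol, is larger than that of partner A, 7.5 kcal/mol. Set against that distortion stands an electronic interaction energy of -30.1 kcal/mol between the two distorted partners at the transition state at B3LYP-D3(BJ)/def2-SVP in the gas phase. Looking at the frontier orbitals of the separate partners, the gap from the HOMO of partner B to the LUMO of partner A at B3LYP-D3(BJ)/def2-SVP, 8.3 eV, is larger than the gap from the HOMO of partner A to the LUMO of partner B at B3LYP-D3(BJ)/def2-SVP, 5.0 eV.

The saddle point itself has a single imaginary frequency of 791i cm-1. Of the stretching of the four forming and breaking bonds in the imaginary mode, H1-C5 makes up 79%, and of the stretching of the four forming and breaking bonds in the imaginary mode, N1-H1 makes up 14%. The path runs in one stage.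

At the carbon that receives the hydrogen, we mark H1-C5 at 1.78 Å at the transition state, against H1-C5 at 1.09 Å at the product end of the path. The blind forecast of 1.45 Å for H1-C5 at the transition state is 0.33 Å shorter than the calculated value. At the carbon that takes up the nitrogen, we mark N1-C3 at 1.57 Å, against N1-C3 at 1.38 Å at the product end of the path. The blind forecast of 1.95 Å for N1-C3 at the transition state is 0.38 Å longer than the calculated value. The breaking bonds come next, with N1-H1 at 1.02 Å at the reactant end of the path and N1-H1 at 1.09 Å at the transition state. There the hydrogen stands nearer to N1 than to C5, and not about equidistant as the forecaster guessed. For the bond that frees ethene, we have C3-C5 at 1.49 Å at the reactant end of the path and C3-C5 at 2.27 Å at the transition state.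

Now the electrons. The charges are IAO charges and the bond orders are of Wiberg's kind, in the IAO basis. Partner A has given up 0.49 e of charge at the transition state, and partner B has taken up 0.49 e of charge at the transition state. On the nitrogen we have a charge of -0.56 e on N1 at the reactant end of the path and a charge of -0.28 e on N1 at the transition state. The vinyl carbon carries a charge of -0.15 e on C5 at the reactant end of the path and a charge of -0.49 e on C5 at the transition state.

How do the four bonds run along the path? Along the path N1-C3 changes before H1-C5, and along the path C3-C5 changes before H1-C5. Along the path N1-H1 and H1-C5 change together.

How far has each bond come at the saddle point? H1-C5 has made 17% of its change in bond order at the transition state, and N1-H1 has made 27% of its change in bond order. N1-C3 has made 68% of its change in bond order, and C3-C5 has made 72% of its change in bond order. The four forming and breaking bonds have made 46% of their change in bond order on average. The blind forecast that the transition state would be central holds: this is a central transition state.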